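Student: How does this fused bicycle open to the five-membered ring, and where along the way does the energy peak?

Start with the reactant as drawn, `[H]/N=C\[C:5]12O[N:2]1[C:3](N)=[CH:9]2`. C5 carries the imine side chain and is bonded to the ring oxygen, to N2 and to C9. N2 is bonded to that same oxygen, to C5 and to C3. C3 carries the amino group and is drawn with a double bond to C9. So there are two small rings: a three-membered ring made of a carbon, the oxygen and the nitrogen, and a four-membered ring made of three carbons and the nitrogen. C5-N2 is the edge that both rings share. In the product, `[H]/N=C\[c:5]1o[n:2][c:3](N)[cH:9]1`, the oxygen, N2, C3, C9 and C5 make up a single five-membered ring, and the amino group and the imine side chain stand where they stood. One bond breaks, namely C5-N2. The oxygen stays bonded to both of its neighbours throughout.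

What would one expect from the structures alone? A forecaster reasoned that cutting the shared bond should open both small rings in a single motion, so that the path would pass one transition state with no plateau on the way. The forecaster judged that the product should lie a long way below the reactant, and it reasoned that the transition state would therefore be early. For the height, the forecaster thought that the electrons of the four-membered ring would have to reorganise within the fused bicycle, which should keep the barrier from vanishing. It reasoned that a weak carbon-nitrogen bond and the donating amino group should keep that barrier moderate.

Now let us walk along the computed path. Two conventions are needed: energies are given in electronic energy at B3LYP-D3(BJ)/def2-SVP in the gas phase, unless something else is named, and a barrier is counted from the minimum at the reactant end of the path, and bond orders are Wiberg bond orders in the IAO basis and charges are IAO charges.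

Keep your eye on the shared edge near the reactant end: 5% into the stretch of the path in which the bonds change, the electronic energy at B3LYP-D3(BJ)/def2-SVP in the gas phase stands at 4.9 kcal/mol above the minimum at the reactant end of the path; C5-N2 is 1.54 Å long (bond order 0.86).

The next thing to ask is where the top lies. In the calculation, the transition state comes at 78% of the stretch of the path in which the bonds change. On that position, the blind forecast that the transition state would be early does not hold: judged by how far the bond changes have come, the transition state is late.

How high is the top? The path's own summit is a barrier in electronic energy above the minimum at the reactant end of the path at B3LYP-D3(BJ)/def2-SVP in the gas phase that comes to 19.5 kcal/mol. A single-point energy on the same geometries yields a barrier in electronic energy above the minimum at the reactant end of the path at ωB97M-V/def2-TZVP//B3LYP-D3(BJ)/def2-SVP in the gas phase that comes to 21.9 kcal/mol. Concerning the height, the blind forecast of 22.0 kcal/mol for the barrier in electronic energy above the minimum at the reactant end of the path at B3LYP-D3(BJ)/def2-SVP in the gas phase was 2.5 kcal/mol too high.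

Past the summit, look once again at the same pair of atoms, close to the product end of the stretch: 95% into the stretch of the path in which the bonds change, the electronic energy at B3LYP-D3(BJ)/def2-SVP in the gas phase stands at 17.1 kcal/mol above the minimum at the reactant end of the path; C5-N2 is 1.94 Å long (bond order 0.21).

The blind forecast that the path would run in one stage holds: the path runs in one stage.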